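How far apart do two kinds of calculation put the barrier of `O=c1o[cH:8][cH:6][cH:5][cH:7]1.CC(=O)O[CH:3]=[CH2:4]>>CC(=O)O[C@H:3]1[C@@H:7]2C(=O)O[C@@H:8]([CH:6]=[CH:5]2)[CH2:4]1`, and what should I allow for on a next step of this sort? Two bonds have to be made, C7-C3 and C8-C4, while C7-C5, C6-C8 and C3-C4 each drop to a single bond. The step drawn here, read from left to right, is a Diels-Alder reaction of a 2-pyrone with an alkene. The pyrone `O=c1o[cH:8][cH:6][cH:5][cH:7]1` is a six-membered ring of five carbons and one oxygen. Its ring oxygen links the carbonyl carbon to C8, and the carbonyl carbon is bonded to C7 on its other side. C5 and C6 lie between the diene ends C7 and C8, and each of these four atoms carries one hydrogen. The alkene `CC(=O)O[CH:3]=[CH2:4]` has an acetoxy group and one hydrogen on C3, and C4 is a methylene end. In the product `CC(=O)O[C@H:3]1[C@@H:7]2C(=O)O[C@@H:8]([CH:6]=[CH:5]2)[CH2:4]1`, C5-C6 rises to a double bond, and a new six-membered carbon ring runs through C7, C3, C4, C8, C6 and C5. The two-atom lactone link of carbonyl carbon and ring oxygen now bridges C7 and C8. C7 and C8 each now bear one hydrogen and three ring bonds, C3 bears the acetoxy group between C7 and C4, and C4 is a ring methylene. Geometries from B3LYP-D3(BJ)/def2-SVP; on them electronic energies in the gas phase, barriers from the separated molecules. This step's barrier is 20.1 kcal/mol at M06-2X/def2-TZVP and 20.3 kcal/mol at ωB97M-V/def2-TZVP: it moves by +0.2 kcal/mol. That move has a median of +0.1 kcal/mol in its class (180 steps computed alike) and runs from -0.3 kcal/mol to +0.4 kcal/mol in eight of ten: this step lies inside that span. In the median the class hardly moves, by +0.1 kcal/mol: what matters is the allowance; the barrier at ωB97M-V/def2-TZVP of a next step computed alike is estimated by its barrier at M06-2X/def2-TZVP with the class's median added, give or take 0.4 kcal/mol: the sum lay that near in eight of ten or more of the steps counted. With nothing added this step's barrier at M06-2X/def2-TZVP lies 0.2 kcal/mol from the one at ωB97M-V/def2-TZVP; the class's median brings it to 20.2 kcal/mol, which is 0.1 kcal/mol off: within the allowance. The 180 steps counted do not include this step.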